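The bonds to be made and broken can be read from the labels of `CS(=O)(=O)[N:2]=[N+:1]=[N-:6].Brc1ccc(C[C:5]#[CH:3])cc1>>CS(=O)(=O)[n:2]1[n:1][n:6][cH:3][c:5]1Cc1ccc(Br)cc1`. As drawn, from left to right, this step is a 1,3-dipolar cycloaddition of an azide to an alkyne. Two bonds have to be made, N2-C5 and N6-C3, and each joins an end of the azide chain to a carbon of the alkyne. Two bonds already present change in order, going by the product's Kekulé form: N1-N2, drawn double in the azide, and C5-C3, drawn triple in the alkyne, both stay in place as ring bonds of reduced order. The drawing shows no bond cut through entirely.

The azide is methanesulfonyl azide. Its three nitrogens form an unbranched chain. N2 is bonded to the sulfur of the methanesulfonyl group, and that sulfur carries two oxygens and a methyl group. N1, in the middle of the chain, carries the formal positive charge. N6, at the open end, carries the formal negative charge and bears no substituent. The alkyne is a terminal one: C3 bears a hydrogen, and C5 bears a methylene group, which links it to a benzene ring with a bromine atom para to that methylene. Each reactant is neutral overall. The methyl group, the two oxygens and the bromine atom stand away from the reacting atoms, and the bonds that hold them appear unchanged on the product side.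

The product holds a new five-membered ring of three nitrogens and two carbons, a triazole, and the formal charges of the azide are gone. In this ring N2 bears the methanesulfonyl group and is bonded to C5, which bears the bromobenzyl group, while C3 bears its hydrogen and N1 and N6 bear no substituent.

Both barriers count from the separated molecules, at B3LYP-D3(BJ)/def2-SVP, with geometries and harmonic frequencies of that level, as ideal gases at 298.15 K and 1 atm each; in this class two molecules meet at the saddle point. The Gibbs free energy of activation is the electronic barrier plus the changes in zero-point energy and thermal enthalpy, plus the entropy term, which is minus the temperature times the change in entropy. This reaction's barrier: 7.1 kcal/mol in electronic energy, 22.3 kcal/mol in free energy; the correction is +15.2 kcal/mol. By itself the entropy term is +14.7 kcal/mol: two molecules that moved freely are one unit at the saddle point, and that motion is now vibration. In the 132 reactions counted for this class the median correction is +12.4 kcal/mol, four in five from +11.5 kcal/mol to +14.1 kcal/mol; here it lies over that range. A margin of 1.7 kcal/mol around the electronic barrier plus 12.4 kcal/mol took in at least four in five of these reactions: keep it for a further reaction. Here: 19.5 kcal/mol by the sum, 22.3 kcal/mol by the calculation: 2.8 kcal/mol apart, outside the margin. With the geometries unchanged, a better level, ωB97M-V/def2-TZVP, gives this step an electronic barrier of 14.9 kcal/mol.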